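`N[C@@H:3]([CH:8]=O)[C:6](=[O:9])[NH2:1]`

Bonds to account for, one by one. N1-C8 forms. C3-C8 breaks. C6-N1 breaks. That is the whole ledger of bonds made and lost, so let me see it in the structure.

I start from `N[C@@H:3]([CH:8]=O)[C:6](=[O:9])[NH2:1]`. C3 is the central carbon. It carries an amino group, the formyl carbon C8 and the amide carbon C6. C6 holds O9 and the amide nitrogen N1. So N1 and C8 are three bonds away from one another through C6 and C3. If N1 reaches across to C8, the reacting atoms N1, C6, C3 and C8 form a ring of four atoms at the saddle point. I commit to that picture.

What is left when the ring falls apart? N1 leaves with C8 and its oxygen, which gives `O=[CH:8][NH2:1]`. C3 and C6 stay joined, and the C3-C6 bond rises to a double bond. That fragment is `N[CH:3]=[C:6]=[O:9]`. The whole step is `N[C@@H:3]([CH:8]=O)[C:6](=[O:9])[NH2:1]>>N[CH:3]=[C:6]=[O:9].O=[CH:8][NH2:1]`. One molecule in, two molecules out.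

Now I need an energy, and an energy needs a convention. Here the level is B3LYP-D3(BJ)/def2-SVP in the gas phase and the energies are given in electronic energy, unless something else is named; a barrier is counted from the minimum at the reactant end of the path. The saddle point and the minima on both sides were optimised there. The other two levels are single points on those structures.

Two questions are open. What happens to the barrier when the dispersion correction is left out of the energy? What happens when I go to the other named level with its own basis set?

I take the shifts in that order. In the calculation, going from B3LYP-D3(BJ)/def2-SVP to B3LYP/def2-SVP//B3LYP-D3(BJ)/def2-SVP, in electronic energy in the gas phase, moves the barrier, counted from the minimum at the reactant end of the path, by 0.8 kcal/mol, which counts as about the same. Next level: going from B3LYP-D3(BJ)/def2-SVP to M06-2X/def2-TZVP//B3LYP-D3(BJ)/def2-SVP, in electronic energy in the gas phase, raises the barrier, counted from the minimum at the reactant end of the path, by 1.1 kcal/mol.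

How high is the barrier itself at each of the three? Computed side by side, keeping the structures of the saddle point and of the minima on both sides as B3LYP-D3(BJ)/def2-SVP gave them, the barrier in electronic energy above the minimum at the reactant end of the path in the gas phase is 57.6 kcal/mol at B3LYP-D3(BJ)/def2-SVP, 58.4 kcal/mol at B3LYP/def2-SVP and 58.7 kcal/mol at M06-2X/def2-TZVP.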